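Start with what sits on the reacting atoms in `CC(=O)[C:6]#[N+:5][O-:1].CCN(C)[C:7]#[N:2]>>CCN(C)[c:7]1[o:1][n:5][c:6](C(C)=O)[n:2]1`: an acetyl group on C6 and, on C7, a nitrogen that carries an ethyl group and a methyl group. The step drawn here, read from left to right, is a 1,3-dipolar cycloaddition of a nitrile oxide to a nitrile.

What is each molecule? The one on the left is the nitrile oxide, a chain of three atoms running C6, N5, O1. C6 and N5 are joined by a triple bond, N5 bears a formal positive charge and O1 a formal negative charge. C6 has one substituent, the acetyl group, joined through its carbonyl carbon, so a carbonyl stands directly next to this reacting carbon. The other molecule is the nitrile, with C7 and N2 joined by a triple bond. N2 is the terminal atom and bears nothing else, while C7 is bonded to the nitrogen with the ethyl and methyl groups.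

Which atoms meet? Read the labels. The ends of the three-atom chain are C6 and O1, and the ends of the nitrile are N2 and C7. C6 pairs with the nitrile nitrogen, and C6-N2 forms. O1 pairs with the nitrile carbon, and O1-C7 forms. Does any bond break apart? None does as drawn: C6-N5 and N2-C7 are triple bonds on the left and double bonds on the right.

What is new in the product? A five-membered ring of C6, N5, O1, C7 and N2, with no formal charges, the acetyl group on C6 and the ethyl-methyl nitrogen on C7.

Geometries from B3LYP-D3(BJ)/def2-SVP; on them electronic energies in the gas phase, barriers from the separated molecules. 12.5 kcal/mol at M06-2X/def2-TZVP, 10.0 kcal/mol at ωB97M-V/def2-TZVP: this step's barrier moves by -2.5 kcal/mol between the two. The 32 steps of its class computed alike show -2.9 kcal/mol in the median for that change, eight of ten between -3.2 kcal/mol and -2.4 kcal/mol: this step lies inside that span. A next step of this class computed alike: its barrier at M06-2X/def2-TZVP plus the class's median, give or take 0.5 kcal/mol, is what to expect at ωB97M-V/def2-TZVP: it held in eight of ten or more of these steps. For this step too the sum came within the allowance: 9.6 kcal/mol, 0.4 kcal/mol from its barrier at ωB97M-V/def2-TZVP; taken as it is, the barrier at M06-2X/def2-TZVP misses that at ωB97M-V/def2-TZVP by 2.5 kcal/mol; this step is one of the 32 steps counted.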